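`C/[N+:2]([CH2-:3])=[CH:1]\C#N.CC(=O)[C:7](C)=[CH2:5]`

The bonds to be made, C1-C5 and C3-C7, are read from the reaction as drawn: `C/[N+:2]([CH2-:3])=[CH:1]\C#N.CC(=O)[C:7](C)=[CH2:5]>>CC(=O)[C@@:7]1(C)[CH2:3][N:2](C)[C@H:1](C#N)[CH2:5]1`. The step drawn here, read from left to right, is a 1,3-dipolar cycloaddition of an azomethine ylide to an alkene. The molecule with the cyano group is the azomethine ylide. Its N2 carries a formal plus charge and a methyl group, and a double bond joins N2 to C1. C1 holds one hydrogen and the cyano group. C3 is a methylene end with a formal minus charge, bonded to N2. The other molecule is a methyl ketone with an alkene beside its carbonyl group: C5 is the methylene end of the double bond C5-C7, and C7 carries a methyl group and the acetyl group. On the product side stands one neutral molecule, a saturated five-membered ring of one nitrogen and four carbons. C1-C5 is a new bond, joining the carbon with the cyano group to the methylene end of the alkene. C3-C7 is a new bond, joining the methylene end of the ylide to the carbon with the acetyl group. No bond breaks in the drawing. C1-N2 drops to a single bond, and C5-C7 drops to a single bond. The formal charges on N2 and C3 are gone. C1 and C7 are stereocentres in the drawn product, each with its configuration specified. The geometries come from B3LYP-D3(BJ)/def2-SVP and stay the same at both levels; reaction energies are differences between the separate, relaxed molecules of the two sides; all energies are electronic energies in the gas phase. This step's reaction energy is -53.5 kcal/mol at B3LYP-D3(BJ)/def2-SVP and -62.1 kcal/mol at ωB97M-V/def2-TZVP: the reaction energy shifts by -8.6 kcal/mol. Over 449 counted steps of this class, the median shift is -6.9 kcal/mol, with eight of ten between -8.5 kcal/mol and -5.0 kcal/mol; this step is among those counted and lies under that span. Given a further step of the class, the reaction energy at ωB97M-V/def2-TZVP is estimated as the one at B3LYP-D3(BJ)/def2-SVP less 6.9 kcal/mol, give or take 1.9 kcal/mol (how far that span reaches from its median); that margin is on the change of level alone. On this step: -53.5 kcal/mol less 6.9 kcal/mol gives -60.4 kcal/mol; at ωB97M-V/def2-TZVP the calculation gives -62.1 kcal/mol, 1.7 kcal/mol away, inside the margin; a step beyond the span's end nearer the median can still lie inside the margin, which is the span's longer side.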